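On seeing the structures, the forecaster reasoned that the trifluoromethyl ketone should pull electron density out of the carbon-carbon double bond. The step as drawn is `Clc1ccccc1[N:7]=[N+:1]=[N-:6].O=C(C(F)(F)F)[CH:8]=[CH2:5]>>O=C(C(F)(F)F)[C@@H:8]1[N:7](c2ccccc2Cl)[N:1]=[N:6][CH2:5]1`. As drawn, from left to right, this step is a 1,3-dipolar cycloaddition of an azide to an alkene. Partner A is `[N-:6]=[N+:1]=[N:7]c1ccccc1Cl`, which bears N1, N6 and N7, and partner B is `[CH2:5]=[CH:8]C(=O)C(F)(F)F`, which bears C5 and C8. C5 is the methylene end of the double bond and C8 carries the carbonyl group, while N6 is the terminal nitrogen of the azide and N7 bears the chlorinated aryl ring. Read from the drawing, N6 joins C5 and N7 joins C8, so two bonds form and a ring of five atoms closes. C8-C5 and N7-N1 each drop to a single bond.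

The forecaster reasoned that electrons should flow mainly from the azide into the empty orbital of partner B. It reasoned that this orbital should have its largest lobe on C5, so N6-C5 should be the more advanced of the two forming bonds. The forecaster expected N6-C5 to be the shorter at the transition state and N7-C8 to be clearly longer. The height of the barrier should depend on two things: the azide should have to bend considerably, and the alkene should lower the orbital gap only in part. The forecaster concluded that a moderately exothermic step with a moderate barrier should have its transition state at a central position.

The geometry of the saddle point comes first. The transition state is s-trans, with the oxygen of the carbonyl group on C8 on the side of its bond to C8 away from the double bond C8-C5. At the methylene end, the optimised structure has an N6-C5 distance of 1.92 Å at the transition state; the forecast of 2.05 Å for N6-C5 came out 0.13 Å too long, which counts as a hit. At the carbon bearing the carbonyl group, the same structure has an N7-C8 distance of 2.21 Å; the forecast of 2.40 Å for N7-C8 came out 0.19 Å too long. For comparison, the finished ring has an N6-C5 distance of 1.48 Å at the product end of the path and an N7-C8 distance of 1.46 Å.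

For what follows, by bond order is meant the Wiberg bond order in the IAO basis, by charge the IAO charge, at B3LYP-D3(BJ)/def2-SVP. The two forming bonds stand at a bond order of 0.50 for N6-C5 at the transition state and a bond order of 0.28 for N7-C8. The bonds inherited from the partners stand at a bond order of 1.41 for N7-N1, a bond order of 2.03 for N6-N1 and a bond order of 1.41 for C8-C5. Expressed as progress, N6-C5 has made 50% of its change in bond order, and N7-C8 has made 29% of its change in bond order. The two forming bonds have made 40% of their change in bond order on average, with a synchronicity of 0.74 at the transition state. The path has a single stage. On where the saddle point stands along that path, the blind forecast that the transition state would be central does not hold: this is an early transition state.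

The energies remain. The level is ωB97M-V/def2-TZVP//B3LYP-D3(BJ)/def2-SVP in the gas phase, the energies are given in electronic energy and a barrier is counted from the complex of the two partners, unless something else is named. Reaching the transition-state shapes has its price, and the electronic distortion energy of partner A at B3LYP-D3(BJ)/def2-SVP in the gas phase, 22.1 kcal/mol, is larger than that of partner B, 9.1 kcal/mol. Set against that cost is an electronic interaction energy of -22.9 kcal/mol between the two distorted partners at the transition state at B3LYP-D3(BJ)/def2-SVP in the gas phase. Over the whole step, the calculation has a reaction energy that comes to -18.5 kcal/mol between the minima at the two ends of the path, in electronic energy at ωB97M-V/def2-TZVP//B3LYP-D3(BJ)/def2-SVP in the gas phase. Counted another way, the climb comes to a barrier of 8.2 kcal/mol above the separated molecules, in electronic energy at B3LYP-D3(BJ)/def2-SVP in the gas phase. The climb that remains to report is a barrier of 21.0 kcal/mol above the complex of the two partners, in electronic energy at ωB97M-V/def2-TZVP//B3LYP-D3(BJ)/def2-SVP in the gas phase. The blind forecast of 18.5 kcal/mol for the barrier in electronic energy above the complex of the two partners at ωB97M-V/def2-TZVP//B3LYP-D3(BJ)/def2-SVP in the gas phase came out 2.5 kcal/mol too low.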